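`CCC[C@@:2]1(C)[CH2:7][C:3](=O)[O:4]1`

The bonds at stake are C7-C3, C2-O4, C7-C2 and O4-C3, in the step `CCC[C@@:2]1(C)[CH2:7][C:3](=O)[O:4]1>>CCC[C:2](C)=[CH2:7].O=[C:3]=[O:4]`. The step drawn here, read from left to right, is a loss of carbon dioxide from a beta-lactone ([2+2] cycloreversion to an alkene).

What is the molecule on the left? It holds a four-membered ring of three carbons and one oxygen, and one ring carbon bears a carbonyl oxygen.

What sits at the reacting atoms? C2 is a stereocentre, with a methyl group and a propyl group beside its ring bonds to O4 and C7. C7 is a methylene group between C2 and C3. C3 is the carbonyl carbon, bonded to O4 in the ring.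

What stands on the right? There are two separate molecules: an alkene with a methylene end, which holds C2 and C7, and carbon dioxide, which holds C3 and O4.

Which bonds are gone, and which are new? C7-C3 breaks and C2-O4 breaks. C7-C2 rises to a double bond, and O4-C3 rises to a double bond.

One set of geometries, optimised at B3LYP-D3(BJ)/def2-SVP, serves both levels; the comparison is of electronic energies in the gas phase; by reaction energy is meant the difference between the separate, relaxed molecules of the two sides. The reaction energy of this step is -6.8 kcal/mol at M06-2X/def2-TZVP, -5.1 kcal/mol at ωB97M-V/def2-TZVP; the shift is +1.7 kcal/mol. For this class (172 counted steps), the median shift is +1.9 kcal/mol and eight of ten fall between +1.2 kcal/mol and +2.3 kcal/mol; among those counted, this step lies inside that span. For a further step in this class, the class's rule gives its reaction energy at ωB97M-V/def2-TZVP as the one at M06-2X/def2-TZVP plus 1.9 kcal/mol; the margin is 0.7 kcal/mol, as far as that span reaches from the median; it is the shift's spread that the margin measures: how near either level comes to the true value is another matter. Worked on this step, -6.8 kcal/mol plus 1.9 kcal/mol makes -4.9 kcal/mol, where ωB97M-V/def2-TZVP gives -5.1 kcal/mol, a gap of 0.2 kcal/mol, inside the margin.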